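`C[Si:3](C)(C)[C@H:2]1[CH:1]=[CH:4][CH:8]=[C:9]1[N+](=O)[O-]`

I begin with the bonds. Si3-C2 has to break and Si3-C1 has to form. The silicon leaves C2 and lands on C1, the ring neighbour of C2. The ring has to answer for that. In the reactant the double bonds are drawn at C1-C4 and C8-C9. In the product they are drawn at C2-C9 and C4-C8. Four ring bonds change with the silicon: C1-C4 drops to a single bond, C8-C9 drops to a single bond, C2-C9 rises to a double bond and C4-C8 rises to a double bond. I check this on the nitro member: `C[Si:3](C)(C)[C@H:2]1[CH:1]=[CH:4][CH:8]=[C:9]1[N+](=O)[O-]>>C[Si:3](C)(C)[C@@H:1]1[CH:2]=[C:9]([N+](=O)[O-])[CH:8]=[CH:4]1`.

Each reactant is drawn as a five-membered carbon ring. Si3 carries three methyl groups in every member, and those three groups stay on it. The labels are the same in all four members, so I can speak of all of them at once.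

One thing differs: the group on C9. Where does it stand relative to the reacting atoms? C9 is bonded directly to C2, the carbon that holds Si3 in the reactant. C1 lies on the other side of C2. In the product the group is still on C9, C2 stands between C9 and C1, and Si3 is on C1. The nitro product `C[Si](C)(C)[C@H]1C=CC([N+](=O)[O-])=C1` shows that arrangement.

Now I sort the members by the atom that C9 holds. The nitro member `C[Si:3](C)(C)[C@H:2]1[CH:1]=[CH:4][CH:8]=[C:9]1[N+](=O)[O-]` has a nitrogen on C9, drawn with a formal positive charge, and one of its two oxygens is drawn with a formal negative charge. The methyl member `C[C:9]1=[CH:8][CH:4]=[CH:1][C@H:2]1[Si:3](C)(C)C` has a carbon on C9. The fluoro member `C[Si](C)(C)[C@@H]1C=CC=C1F` and the chloro member `C[Si](C)(C)[C@@H]1C=CC=C1Cl` both have a halogen there. The two halogen members belong side by side. The nitro and methyl members each stand alone as drawn.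

I have two questions. How high is the barrier in each member? And which other quantity changes from member to member along with it? I will take the quantities one at a time.

For the energies that come next, the level is ωB97M-V/def2-TZVP//B3LYP-D3(BJ)/def2-SVP in the gas phase and the energies are given in electronic energy, unless something else is named; a barrier is counted from the reactant at its lowest located minimum.

I start with the nitro and methyl members. In the calculation, the barrier in electronic energy above the reactant at its lowest located minimum at ωB97M-V/def2-TZVP//B3LYP-D3(BJ)/def2-SVP in the gas phase for the methyl member, 14.0 kcal/mol, is higher than that for the nitro member, 11.4 kcal/mol.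

Now the two halogen members. Here the computed result is that the barrier in electronic energy above the reactant at its lowest located minimum at ωB97M-V/def2-TZVP//B3LYP-D3(BJ)/def2-SVP in the gas phase for the fluoro member, 15.0 kcal/mol, is higher than that for the chloro member, 13.9 kcal/mol.

Across all four, the calculation gives a range of 3.6 kcal/mol between the lowest and the highest value of the barrier in electronic energy above the reactant at its lowest located minimum at ωB97M-V/def2-TZVP//B3LYP-D3(BJ)/def2-SVP in the gas phase in the series.

The first quantity is the energy between the two sides of each reaction. What does each member give? I start with a reaction energy of 0.6 kcal/mol in electronic energy between the separate, relaxed molecules of the two sides at ωB97M-V/def2-TZVP//B3LYP-D3(BJ)/def2-SVP in the gas phase for the nitro member.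

Next comes a reaction energy of -0.5 kcal/mol in electronic energy between the separate, relaxed molecules of the two sides at ωB97M-V/def2-TZVP//B3LYP-D3(BJ)/def2-SVP in the gas phase for the methyl member.

Then I have a reaction energy of -0.3 kcal/mol in electronic energy between the separate, relaxed molecules of the two sides at ωB97M-V/def2-TZVP//B3LYP-D3(BJ)/def2-SVP in the gas phase for the fluoro member.

The remaining member has a reaction energy of 0.2 kcal/mol in electronic energy between the separate, relaxed molecules of the two sides at ωB97M-V/def2-TZVP//B3LYP-D3(BJ)/def2-SVP in the gas phase for the chloro member.

I turn to the transition state itself. Where does it stand between the two sides? Before I read charges and progress, I note that bond orders are Wiberg bond orders in the IAO basis and charges are IAO charges, at B3LYP-D3(BJ)/def2-SVP. The transition state is central in all four members.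

Si3-C2 is the bond that breaks. How long is it at the saddle point in each member? In rising order of the length of Si3-C2 at the transition state: the fluoro member, 2.18 Å, and the methyl member, 2.19 Å, and the chloro member, 2.20 Å, about the same; the nitro member, 2.25 Å.

How do the two bonds to Si3 compare inside each member? At the transition state of the fluoro member, Si3-C2 and Si3-C1 are about equally far along. At the transition state of the methyl member, Si3-C2 and Si3-C1 are about equally far along, and at the transition state of the chloro member, Si3-C2 and Si3-C1 are about equally far along. For the nitro member I take the lengths: Si3-C1 at the transition state of the nitro member, 2.23 Å, and Si3-C2, 2.25 Å, are about the same.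

One quantity remains, and it is a charge. C2 is the carbon that Si3 leaves, and C2 is also the direct neighbour of C9. What charge does C2 carry in each member? In rising order of the charge on C2 at the transition state: the fluoro member, -0.30 e; the chloro member, -0.26 e, and the methyl member, -0.26 e, about the same; the nitro member, -0.22 e.

Does the charge on C2 at the transition state go along with the barrier?

Among the four members, in every pair that differs in both, the lower barrier in electronic energy above the reactant at its lowest located minimum at ωB97M-V/def2-TZVP//B3LYP-D3(BJ)/def2-SVP in the gas phase goes with the less negative charge on C2 at the transition state.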